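Two bonds have to be made in `O=C[C:5]([CH:3]=[CH2:4])=[CH2:9].c1cncc(C[CH:1]=[O:6])c1>>O=C[C:5]1=[CH:3][CH2:4][C@H:1](Cc2cccnc2)[O:6][CH2:9]1`: C4-C1 and C9-O6. None is drawn as broken outright. C1-O6 drops to a single bond, C4-C3 drops to a single bond, C5-C9 drops to a single bond and C3-C5 rises to a double bond. As drawn, from left to right, this step is a hetero-Diels-Alder reaction of a diene with a heterodienophile. Its transition state has the endo shape, and the reacting atoms form a ring of six atoms.

How high is that saddle point? Here the level is ωB97M-V/def2-TZVP//B3LYP-D3(BJ)/def2-SVP in the gas phase, energies are told in electronic energy and a barrier is measured from the separated molecules, save where something else is named. On that convention the calculation gives a barrier of 19.4 kcal/mol above the separated molecules, in electronic energy at ωB97M-V/def2-TZVP//B3LYP-D3(BJ)/def2-SVP in the gas phase.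

Is that height the same for every kind of energy? Zero-point energy is the vibrational energy that a molecule retains in its lowest vibrational state. With this term included, the step has a barrier of 21.6 kcal/mol above the separated molecules, in electronic energy with zero-point energy at ωB97M-V/def2-TZVP//B3LYP-D3(BJ)/def2-SVP in the gas phase. The next kind brings a barrier of 20.5 kcal/mol above the separated molecules, in enthalpy at ωB97M-V/def2-TZVP//B3LYP-D3(BJ)/def2-SVP in the gas phase.

What happens at the step to free energy? Here the saddle point stands at a barrier of 36.8 kcal/mol above the separated molecules, in free energy (harmonic, 1 atm) at ωB97M-V/def2-TZVP//B3LYP-D3(BJ)/def2-SVP in the gas phase. The treatment of the low modes brings a barrier of 36.7 kcal/mol above the separated molecules, in free energy (low modes after Grimme, 1 atm) at ωB97M-V/def2-TZVP//B3LYP-D3(BJ)/def2-SVP in the gas phase.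

And the standard state? Back with the harmonic treatment, the change of standard state leads to a barrier of 34.9 kcal/mol above the separated molecules, in free energy (harmonic, 1 M) at ωB97M-V/def2-TZVP//B3LYP-D3(BJ)/def2-SVP in the gas phase. The low-mode treatment under that same standard state comes to a barrier of 34.8 kcal/mol above the separated molecules, in free energy (low modes after Grimme, 1 M) at ωB97M-V/def2-TZVP//B3LYP-D3(BJ)/def2-SVP in the gas phase.

From where is the barrier counted? A second starting point gives a barrier of 24.8 kcal/mol above the complex of the two partners, in electronic energy at ωB97M-V/def2-TZVP//B3LYP-D3(BJ)/def2-SVP in the gas phase. The same starting point yields a barrier of 30.2 kcal/mol above the complex of the two partners, in free energy (harmonic, 1 M) at ωB97M-V/def2-TZVP//B3LYP-D3(BJ)/def2-SVP in the gas phase. How far apart do the two zeros lie? Counted from the complex of the two partners the barrier in electronic energy at B3LYP-D3(BJ)/def2-SVP in the gas phase is 8.1 kcal/mol higher than counted from the separated molecules. Keep basis-set superposition in mind: with a double-zeta basis, partners that sit close use each other's basis functions, so the complex and the saddle point both come out a few kcal/mol too low relative to the separated molecules.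

Where does the step lead? The product is `O=CC1=CC[C@H](Cc2cccnc2)OC1`. The path has a reaction energy of -18.8 kcal/mol between the minima at the two ends of the path, in electronic energy at B3LYP-D3(BJ)/def2-SVP in the gas phase. The step shows a reaction energy of -20.2 kcal/mol between the minima at the two ends of the path, in electronic energy at ωB97M-V/def2-TZVP//B3LYP-D3(BJ)/def2-SVP in the gas phase.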